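The drawing `CC1=[N:4][CH2:6][CH2:8]O1>>CC(O[CH3:8])=[N+:4]=[CH-:6]` puts two neighbouring methylene groups in a ring: C6 stands on N4, and C8 stands on the ring oxygen. The class of this step gathers steps that start from one molecule, drawn from two public data sets and recomputed at one level, in each of which, as here, a carbon-hydrogen bond forms, a carbon-carbon bond breaks, a carbon-hydrogen bond breaks and a carbon-nitrogen single bond becomes a double bond. Of a structure only the changing bonds, and which of them have an atom in common, decide on membership; 10 non-hydrogen atoms is the largest member's size.

The reactant is a five-membered ring of three carbons, one nitrogen and one oxygen. A methyl group sits on the ring carbon between the nitrogen and the oxygen, and that carbon carries the double bond to N4. N4 bears no hydrogen. C6 bears two hydrogens, one of them H6, and is bonded to N4 and C8. C8 bears two hydrogens of its own and is bonded to C6 and the ring oxygen. Two bonds break in this step: C6-H6 and C6-C8. One bond forms: C8-H6. N4-C6 rises to a double bond. At the saddle point C6, H6 and C8 form a three-membered ring, and N4 lies outside it. The product `[CH-:6]=[N+:4]=C(C)O[CH3:8]` is an open chain. C8 is now a methyl group on oxygen, with three hydrogens. C6 is now a chain end with one hydrogen and a formal negative charge. N4 now bears a formal positive charge and stands between two double bonds.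

In this class one molecule passes through the saddle point; its barriers here are measured from the minimum at the reactant end of the path, at B3LYP-D3(BJ)/def2-SVP, on that level's own geometries and harmonic frequencies, the gas ideal at 1 atm, 298.15 K. To reach a free energy of activation the electronic barrier is corrected for zero-point energy, for thermal enthalpy and, through minus the temperature times its change, for entropy. A correction of -5.2 kcal/mol leads from this step's barrier of 75.7 kcal/mol in electronic energy to 70.5 kcal/mol in free energy. 89 steps counted for the class: a median correction of -5.5 kcal/mol, four in five between -6.4 kcal/mol and -4.3 kcal/mol; this step's correction lies inside that range. To estimate a further step of this class, take 5.5 kcal/mol off its electronic barrier and expect to be within 1.2 kcal/mol, as for at least four in five counted steps. Checked on this step itself: 70.2 kcal/mol from the rule, 70.5 kcal/mol from the calculation, a distance of 0.3 kcal/mol, inside the margin. With the geometries unchanged, a better level, ωB97M-V/def2-TZVP, gives this step an electronic barrier of 86.6 kcal/mol.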